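`CCC/[C:7](=[N:1]\CC)[N:5](C)[C:3](C)=O`

Read off the drawn structures, the amidine carbon C7 bears a propyl group, N1 an ethyl group, and N5 a methyl group and an acetyl group. As drawn, the reaction is `CCC/[C:7](=[N:1]\CC)[N:5](C)[C:3](C)=O>>CCC/[C:7]([N:1](CC)[C:3](C)=O)=[N:5]\C`. As drawn, from left to right, this step is a 1,3-shift of an acyl group between the two nitrogens of an amidine.

In the reactant, C7 has three neighbours: a methylene carbon of the propyl chain, N1 through a double bond, and N5 through a single bond. N1 has two neighbours, C7 and the methylene carbon of its ethyl group. N5 has three neighbours: C7, the carbon of its methyl group, and C3. C3 is the carbonyl carbon of the acetyl group, and beyond N5 it bears a doubly bonded oxygen and a methyl group of its own. Along the drawn chain through N5 and C7, C3 stands three bonds from N1. Neither side of the reaction holds a ring or a formal charge.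

At C3, the C3-N1 bond forms and the C3-N5 bond breaks. Between the two nitrogens, N5-C7 rises to a double bond and C7-N1 drops to a single bond. New in the product is an N1 that bears the ethyl group, the acetyl group and C7 through single bonds, and an N5 that bears the methyl group and a double bond to C7. The propyl group stays on C7, and the oxygen and methyl group stay on C3.

Gas phase, electronic energies, barriers from the reactant at its lowest located minimum; the geometries come from B3LYP-D3(BJ)/def2-SVP. From B3LYP-D3(BJ)/def2-SVP to ωB97M-V/def2-TZVP this step's barrier goes from 29.9 kcal/mol to 31.3 kcal/mol: by +1.4 kcal/mol. For that change the class's median is +1.4 kcal/mol over 51 steps computed alike; eight of ten lie between +0.8 kcal/mol and +2.0 kcal/mol; this step lies inside that span. For a next step of this class computed alike: add the class's median to the barrier at B3LYP-D3(BJ)/def2-SVP and allow for 0.6 kcal/mol: in eight of ten or more of these steps the sum lay that near the barrier at ωB97M-V/def2-TZVP. For this step too the sum came within the allowance: 31.3 kcal/mol, 0.0 kcal/mol from its barrier at ωB97M-V/def2-TZVP; taken as it is, the barrier at B3LYP-D3(BJ)/def2-SVP misses that at ωB97M-V/def2-TZVP by 1.4 kcal/mol; this step is itself among the 51 steps counted.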